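The case is the step `COC[C:5]#[N+:7][CH2-:2].Fc1cc(F)cc([C:4]#[N:8])c1>>COC[C:5]1=[N:7][CH2:2][N:8]=[C:4]1c1cc(F)cc(F)c1`. On the left-hand molecule, C2 is a methylene end with a formal negative charge. Its neighbour N7 carries a formal positive charge and is triply bonded to C5, and C5 bears a methoxymethyl group. On the right-hand molecule, C4 bears a phenyl ring with two fluorine atoms and is triply bonded to the terminal nitrogen N8. Two bonds form as drawn, C5-C4 and C2-N8. C4-N8 and C5-N7, triple on the left, stand as double bonds on the right. The product is a five-membered ring with two nitrogen atoms in it, and the fluorinated phenyl ring and the methoxymethyl group remain as its substituents.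

As drawn, from left to right, this step is a 1,3-dipolar cycloaddition of a nitrile ylide to a cyano group.

The saddle point and the minima on both sides were optimised at B3LYP-D3(BJ)/def2-SVP. The other two levels, B3LYP/def2-SVP and PBE0-D3(BJ)/def2-TZVP, taken here in that order, are single points on those structures. Any barrier quoted for this step belongs to a named level, and three questions are open. What does the dispersion term contribute? What does a change of both functional and basis set do? And how high is the barrier at each level?

For all that follows, the level is B3LYP-D3(BJ)/def2-SVP in the gas phase, the energies are given in electronic energy and a barrier is counted from the separated molecules, unless something else is named. The first of the two other levels differs from the geometry's own by the dispersion term: at B3LYP-D3(BJ)/def2-SVP, in electronic energy, the D3(BJ) dispersion term lowers the barrier, counted from the separated molecules, by 6.5 kcal/mol. The second differs in functional and in basis set. In electronic energy in the gas phase, the change from B3LYP-D3(BJ)/def2-SVP to PBE0-D3(BJ)/def2-TZVP//B3LYP-D3(BJ)/def2-SVP moves the barrier, counted from the separated molecules, by 0.3 kcal/mol: the two values count as about the same.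

Now the barriers themselves. One set of structures, the saddle point and the minima on both sides as optimised at B3LYP-D3(BJ)/def2-SVP, gives a barrier in electronic energy above the separated molecules in the gas phase of 4.9 kcal/mol at B3LYP-D3(BJ)/def2-SVP, 11.4 kcal/mol at B3LYP/def2-SVP and 5.2 kcal/mol at PBE0-D3(BJ)/def2-TZVP.

The closure of the ring has its own energy balance, taken between the two sides of the step. For the geometry's own level the calculation places a reaction energy that comes to -64.7 kcal/mol between the separate, relaxed molecules of the two sides, in electronic energy at B3LYP-D3(BJ)/def2-SVP in the gas phase. The single points on the optimised minima then yield a reaction energy that comes to -57.4 kcal/mol between the separate, relaxed molecules of the two sides, in electronic energy at B3LYP/def2-SVP//B3LYP-D3(BJ)/def2-SVP in the gas phase. The third value for this ring closure is a reaction energy that comes to -69.3 kcal/mol between the separate, relaxed molecules of the two sides, in electronic energy at PBE0-D3(BJ)/def2-TZVP//B3LYP-D3(BJ)/def2-SVP in the gas phase.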